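The bonds to make and break can be read straight from the drawing, `C[N:4](C)[CH2:1][CH2:3][C:6]#N>>[CH2:3]=[CH2:1].C[N:4](C)[C:6]#N`: N4-C6 has to be made, while C3-C6 and C1-N4 have to be broken. The starting material is a short chain: the dimethylamino nitrogen N4 on C1, then C3, then the cyano carbon C6. Cut both of those chain bonds and C1 and C3 leave as a molecule of their own, and C1-C3 rises to a double bond. The cyano group ends up on N4. As drawn, the two methyl groups stay on N4 and the cyano group keeps its triple bond.

The saddle point for this step and the minima on both sides of it were optimised at B3LYP-D3(BJ)/def2-SVP in the gas phase. At that saddle point the reacting atoms C1, C3, C6 and N4 form a ring of four atoms. Every other level named here is a single point on those geometries. A barrier quoted in a paper is always a barrier at some level. How high is this pass? How much does the figure depend on the level chosen? And what separates the two ends of the path?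

Throughout, energies are given in electronic energy at B3LYP-D3(BJ)/def2-SVP in the gas phase, unless something else is named, and a barrier is counted from the minimum at the reactant end of the path.

The shifts come ahead of the barriers themselves. The first change leaves the basis set as it was: in electronic energy in the gas phase, the change from B3LYP-D3(BJ)/def2-SVP to B3LYP/def2-SVP//B3LYP-D3(BJ)/def2-SVP moves the barrier, counted from the minimum at the reactant end of the path, by 0.9 kcal/mol, which counts as about the same. Now the functional and the basis set are both new: in electronic energy in the gas phase, the change from B3LYP-D3(BJ)/def2-SVP to M06-2X/def2-TZVP//B3LYP-D3(BJ)/def2-SVP raises the barrier, counted from the minimum at the reactant end of the path, by 7.7 kcal/mol. With another functional on that basis set, in electronic energy in the gas phase, the change from B3LYP-D3(BJ)/def2-SVP to ωB97M-V/def2-TZVP//B3LYP-D3(BJ)/def2-SVP raises the barrier, counted from the minimum at the reactant end of the path, by 7.4 kcal/mol.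

Now the figures a chemist writes down. The level of the geometry itself gives a barrier of 74.8 kcal/mol in electronic energy above the minimum at the reactant end of the path at B3LYP-D3(BJ)/def2-SVP in the gas phase. The first single point comes to a barrier of 75.8 kcal/mol in electronic energy above the minimum at the reactant end of the path at B3LYP/def2-SVP//B3LYP-D3(BJ)/def2-SVP in the gas phase. Next stands a barrier of 82.5 kcal/mol in electronic energy above the minimum at the reactant end of the path at M06-2X/def2-TZVP//B3LYP-D3(BJ)/def2-SVP in the gas phase. The last single point yields a barrier of 82.2 kcal/mol in electronic energy above the minimum at the reactant end of the path at ωB97M-V/def2-TZVP//B3LYP-D3(BJ)/def2-SVP in the gas phase.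

That leaves the two ends of the path, taken through the same four levels in the same order. The level of the geometry gives a reaction energy of 22.9 kcal/mol in electronic energy between the minima at the two ends of the path at B3LYP-D3(BJ)/def2-SVP in the gas phase. The first single point has a reaction energy of 21.0 kcal/mol in electronic energy between the minima at the two ends of the path at B3LYP/def2-SVP//B3LYP-D3(BJ)/def2-SVP in the gas phase. The next one comes to a reaction energy of 23.9 kcal/mol in electronic energy between the minima at the two ends of the path at M06-2X/def2-TZVP//B3LYP-D3(BJ)/def2-SVP in the gas phase. The last one yields a reaction energy of 23.9 kcal/mol in electronic energy between the minima at the two ends of the path at ωB97M-V/def2-TZVP//B3LYP-D3(BJ)/def2-SVP in the gas phase.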